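The forecaster could see the structures and the bonds that change, and it could see no number from the calculation. The step as drawn is `CC[C@H:2]([CH:7]=[CH2:6])[S:8][C:1]#[N:4]>>CC/[CH:2]=[CH:7]\[CH2:6][N:4]=[C:1]=[S:8]`.

The step drawn here, read from left to right, is a [3,3]-sigmatropic rearrangement of an allylic cyanate or thiocyanate to an isocyanate or isothiocyanate.

What can be read off the drawing? S8 is joined to C2 and to C1, and C1 is the carbon of the cyano group, tied to N4 by a triple bond. C2 bears an ethyl group and the vinyl arm, whose double bond runs from C7 to the end carbon C6. In the product N4-C6 forms and S8-C2 breaks. C2-C7 rises to a double bond, C7-C6 drops to a single bond, C1-S8 rises to a double bond, and the triple bond N4-C1 becomes a double bond. The reacting atoms S8, C1, N4, C6, C7 and C2 form a ring of six atoms at the transition state.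

What has to be known, then? The stretch of the two drawn bonds, the look of the transition state, and the height of the barrier.

The forecaster reasoned that positive charge would build on C2 as S8-C2 stretched. It expected the ethyl group on that carbon to help carry this charge. The forecaster assumed that large, polarizable sulfur would tolerate a long partial bond. S8-C2 should therefore be strongly stretched at the transition state. N4-C6 should still exceed a full single bond and should already show real overlap. The forecaster judged the transition state central because the breaking bond would be advanced and the forming bond only partly made. The forecaster inferred its barrier in enthalpy from the eased ionic character at the secondary carbon.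

What does the breaking bond measure at the outset? The optimised structure has S8-C2 at 1.89 Å at the reactant end of the path. Next comes S8-C2 at 2.66 Å at the transition state. The forecast of 2.55 Å for S8-C2 turned out 0.11 Å too short, which counts as a hit.

And the forming bond? The path ends with N4-C6 at 1.44 Å at the product end of the path, and its crest has N4-C6 at 2.16 Å at the transition state. The forecast of 2.20 Å for N4-C6 turned out 0.04 Å too long, which counts as a hit.

A length alone leaves open how much bond is present, so a second measure is needed. The charges are IAO charges and the bond orders are of Wiberg's kind, in the IAO basis, at B3LYP-D3(BJ)/def2-SVP. The two drawn bonds stand at a bond order of 0.30 for N4-C6 at the transition state and a bond order of 0.29 for S8-C2. Around the ring the calculation has a bond order of 1.52 for C1-S8 and a bond order of 2.41 for N4-C1, then a bond order of 1.49 for C2-C7 and a bond order of 1.45 for C7-C6.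

How far has each drawn bond come? N4-C6 has covered 30% of the way to its product bond order, and S8-C2 has covered 69% of the way to its product bond order. On average the two forming and breaking bonds stand at 49% of their change in bond order. The blind forecast that the transition state would be central holds: the saddle point is central.

Which bond moves in front? S8-C2 is further along than N4-C6 at the transition state, and the structure has a synchronicity of 0.61 at the transition state. Along the path the bonds change in one stage.

Where does the electron density go on the heteroatoms? Sulfur starts with a charge of 0.21 e on S8 at the reactant end of the path and comes to a charge of -0.03 e on S8 at the transition state. Nitrogen starts with a charge of -0.23 e on N4 at the reactant end of the path and comes to a charge of -0.30 e on N4 at the transition state.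

That leaves the energies, and their terms must be fixed first: unless something else is named, barriers are counted from the reactant at its lowest located minimum and given in enthalpy, in the gas phase, at B3LYP-D3(BJ)/def2-TZVP//B3LYP-D3(BJ)/def2-SVP. How do the two ends of the step compare? The calculation gives a -5.6 kcal/mol reaction energy at B3LYP-D3(BJ)/def2-TZVP//B3LYP-D3(BJ)/def2-SVP in the gas phase, in enthalpy, between the reactant and the product, each at its lowest located minimum.

And how high is the crest? The climb comes out as an 18.1 kcal/mol barrier at B3LYP-D3(BJ)/def2-TZVP//B3LYP-D3(BJ)/def2-SVP in the gas phase, in enthalpy, above the reactant at its lowest located minimum. The blind forecast of 25.0 kcal/mol for the barrier in enthalpy above the reactant at its lowest located minimum at B3LYP-D3(BJ)/def2-TZVP//B3LYP-D3(BJ)/def2-SVP in the gas phase turned out 6.9 kcal/mol too high. For steps of this kind the more reliable ωB97M-V/def2-TZVP puts the barrier about 7 kcal/mol higher than B3LYP-D3(BJ)/def2-TZVP does.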